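In `Fc1cccc(/[C:9]([CH3:3])=[CH:1]/[CH:5]=[O:6])c1>>Fc1cccc([C:9](=[CH2:3])/[CH:1]=[CH:5]\[OH:6])c1`, the bonds to be made and broken are H3-O6, which forms, and H3-C3, which breaks. As drawn, from left to right, this step is a [1,5] sigmatropic shift of hydrogen from a methyl group, cis to the carbonyl group, to the oxygen of an enone or enal, giving a dienol. The reactant is an enal: the aldehyde carbon C5 carries the carbonyl oxygen O6 and one hydrogen, and it is joined to C1, which also bears one hydrogen. C1 is double-bonded to C9. Beyond C1, C9 bears two groups: the methyl carbon C3, which holds H3 and two further hydrogens, and an aryl ring. That ring carries one fluorine, meta to C9. Along the chain from C3 to O6, C3-C9 rises to a double bond, C9-C1 drops to a single bond, C1-C5 rises to a double bond and C5-O6 drops to a single bond. In the dienol, O6 bears the former H3 as a hydroxyl group on C5 and stands cis to C9 across C1-C5, and C3 is a methylene end with two hydrogens. The geometries come from B3LYP-D3(BJ)/def2-SVP; the barriers, electronic energies in the gas phase, count from the reactant at its lowest located minimum. The barrier of this step: 26.3 kcal/mol at B3LYP-D3(BJ)/def2-SVP; 28.2 kcal/mol at ωB97M-V/def2-TZVP; the move, +1.9 kcal/mol. The median move among 225 steps of its class computed alike is +2.9 kcal/mol; the middle eight tenths reach from +2.1 kcal/mol to +3.7 kcal/mol: this step lies under the lower end of that span. The barrier at ωB97M-V/def2-TZVP of a next step computed alike is estimated by its barrier at B3LYP-D3(BJ)/def2-SVP with the class's median added, give or take 0.8 kcal/mol: it held in eight of ten or more of these steps. The bare distance between this step's two barriers is 1.9 kcal/mol; the sum with the median, 29.2 kcal/mol, is 1.0 kcal/mol off, outside the allowance. This step is itself among the 225 steps counted.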